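A: In `C[Si](C)(C)C[C:1]1=[CH:4][C@@H:2]([SiH3:3])[CH:9]=[CH:5]1>>C[Si](C)(C)C[C:1]1=[CH:5][C@H:9]([SiH3:3])[CH:2]=[CH:4]1`, what has to happen for the silyl group to pass from C2 to C9, and how high is the barrier?

B: Si3-C9 has to form and Si3-C2 has to break. Si3 is the silicon of the silyl group, which carries three hydrogens, and C2 and C9 are neighbours in the ring, so the group has to pass from one ring carbon to the next.

Start with the left-hand structure. The ring has five carbons, and going round it you meet C1, C4, C2, C9 and C5, and then C1 again. C1 carries the side chain, a methylene joined to a trimethylsilyl group. C1 and C4 share one double bond, and C9 and C5 share the other. C2 stands between those two double bonds: it bears one hydrogen and the silyl group, and all four of its bonds are single. C9 is one end of a double bond.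

Now take the right-hand structure. C9 bears its hydrogen and the silyl group, and all four of its bonds are single. C2 has become one end of a double bond. C2-C4 rises to a double bond, and C5-C1 rises to a double bond. C9-C5 drops to a single bond, and C1-C4 drops to a single bond. One bond forms, one breaks and four ring bonds change their order, all in the same step.

Now cover the labels and look at the two sides. In each, one ring carbon stands between C1 and the carbon that bears the silyl group. The two drawn structures have opposite senses at that stereocentre, and they are mirror images.

Each number in a solvent rests on single points at the gas-phase geometries, in electronic energy at B3LYP-D3(BJ)/def2-SVP, and is set against the gas phase; the barrier is counted from the minimum at the reactant end of the path; up to 0.5 kcal/mol counts as about the same.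

The calculation finds a barrier of 14.8 kcal/mol in the gas phase for this passage of the silyl group.

For acetonitrile, the conductor-like model lowers the barrier by 0.3 kcal/mol; SMD lowers it by 0.3 kcal/mol: both count as about the same as in the gas phase.

For toluene, the conductor-like model lowers the barrier by 0.1 kcal/mol; SMD lowers it by 0.1 kcal/mol: both count as about the same as in the gas phase.

Acetonitrile and toluene leave the barrier about where the other does, 0.2 kcal/mol apart, both in the conductor-like model.

By charge is meant the IAO charge.

The labelled atoms are the ring carbons C1, C2, C4, C5 and C9 and the silicon Si3, and at them Si3-C9 forms, Si3-C2 breaks, C2-C4 and C5-C1 rise to double bonds, and C9-C5 and C1-C4 drop to single bonds.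

At the transition state the labelled atoms bear about as much charge, signs aside, as at the reactant end of the path.

In every 100 steps computed alike whose labelled atoms bear about as much charge, signs aside, at the transition state, acetonitrile in the conductor-like model lowers the barrier in 51, raises it in 16 and leaves it about the same in 33: this step belongs to the 33 with about the same barrier; in SMD acetonitrile leaves this step's barrier about the same.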